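In the alcohol `[CH3:3][OH:6]`, C3 bears H3 and two further hydrogens and is joined to O6, which bears H6. In the imine `C/[CH:7]=[N:9]/c1ccc(OC(F)(F)F)cc1`, C7 bears a methyl group and one hydrogen and is double-bonded to N9. N9 in turn bears an aryl ring with a trifluoromethoxy group at the opposite ring position. As drawn, the full step is `[CH3:3][OH:6].C/[CH:7]=[N:9]/c1ccc(OC(F)(F)F)cc1>>[CH2:3]=[O:6].C[CH2:7][NH:9]c1ccc(OC(F)(F)F)cc1`. The step drawn here, read from left to right, is an uncatalysed transfer of two hydrogens from an alcohol to an imine. H3-C7 and H6-N9 form, while H3-C3 and O6-H6 break. C3-O6 rises to a double bond, and C7-N9 drops to a single bond.

From these structures the forecaster reasoned that H6 would find N9 readily. It reasoned that the polar O6-H6 bond and the lone pair on N9 would make that transfer easy. The forecaster thought that H3 would be a different matter, since a methyl carbon-hydrogen bond should be strong and unpolarized. It reasoned that C3 would release H3 only after O6 had partly given up H6. The forecaster expected H6-N9 to change before H3-C7. It expected the path to run in two stages within a single saddle point. The forecaster judged the transfer of H3 to be the hard part, so the transition state should be late. The forecaster reasoned that the cost of breaking H3-C3 would dominate the barrier.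

What follows is electronic energy at B3LYP-D3(BJ)/def2-SVP in the gas phase wherever nothing else is named, with each barrier counted from the complex of the two partners. Bond orders are Wiberg bond orders in the IAO basis. Along the path, the atoms to watch are H3 and H6. 24% into the stretch of the path in which the bonds change, the electronic energy at B3LYP-D3(BJ)/def2-SVP in the gas phase stands at 19.0 kcal/mol above the complex of the two partners; H3-C7 is 1.75 Å long (bond order 0.10), H6-N9 is 1.49 Å long (0.21), H3-C3 is 1.12 Å long (0.85), O6-H6 is 1.01 Å long (0.67).

Where does the transition state lie? The transition state lies at 49% of the stretch of the path in which the bonds change. The blind forecast that the transition state would be late does not hold: judged by how far the bond changes have come, the transition state is central. How do the bonds to H3 and H6 stand at that point? Around H6, at the transition state, O6-H6 and H6-N9 are about equally far along. Around H3, H3-C3 and H3-C7 are about equally far along at the transition state.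

How high is that saddle point? The calculation arrives at a barrier in electronic energy above the complex of the two partners at B3LYP-D3(BJ)/def2-SVP in the gas phase that comes to 31.2 kcal/mol. The same saddle point carries a barrier in electronic energy above the complex of the two partners at ωB97M-V/def2-TZVP//B3LYP-D3(BJ)/def2-SVP in the gas phase that comes to 37.2 kcal/mol. On the height of the saddle point, the blind forecast of 40.0 kcal/mol for the barrier in electronic energy above the complex of the two partners at B3LYP-D3(BJ)/def2-SVP in the gas phase lies 8.8 kcal/mol over the calculated value.

Do the bonds to H3 and H6 change together or one after the other? H6-N9 reaches half of its change at 41% of the stretch of the path in which the bonds change, and H3-C7 reaches half of its change at 56% of that stretch. For the two bonds that break, O6-H6 reaches half of its change at 41% of that stretch, and H3-C3 reaches half of its change at 55% of that stretch. The blind forecast that H6-N9 would change before H3-C7 along the path has the numbers leaning in its favour: they put H6-N9 ahead, though not by enough on every measure for a firm call. How many stages does the path have? The forecast that the path would run in two stages does not hold: the path runs in one stage.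

The next point to read concerns H3-C3 and O6-H6, with the two new bonds beside them. 98% into the stretch of the path in which the bonds change, the electronic energy at B3LYP-D3(BJ)/def2-SVP in the gas phase stands at 12.1 kcal/mol above the complex of the two partners; H3-C7 is 1.12 Å long (bond order 0.86), H6-N9 is 1.02 Å long (0.85), H3-C3 is 1.87 Å long (0.07), O6-H6 is 1.78 Å long (0.06). At 98% of that stretch the path is not yet at its end: the energy there lies 12.0 kcal/mol above the minimum at the product end of the path. The step carries a 0.1 kcal/mol reaction energy in electronic energy between the minima at the two ends of the path at B3LYP-D3(BJ)/def2-SVP in the gas phase.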